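Start with the reactant, `CCC1(CC)C[CH:1]([S@@:2](C)=[O:7])[CH2:9]1`. It is built on a ring of four carbon atoms, and one of these carries two ethyl groups. C1 bears the sulfinyl group: S2 is bonded to C1, to a methyl group and, by a double bond as drawn, to O7. C9 is the ring neighbour of C1 and carries H9, one of its two hydrogens. The carbon with the two ethyl groups is joined directly to C9, and a methylene carbon links it to C1.

The reaction as drawn is `CCC1(CC)C[CH:1]([S@@:2](C)=[O:7])[CH2:9]1>>CCC1(CC)C[CH:1]=[CH:9]1.C[S:2][OH:7]`. On the right stand a four-membered ring with a double bond between C1 and C9, and a small molecule in which the former H9 is bonded to O7, O7 to S2, and S2 to its methyl group. The step drawn here, read from left to right, is a sulfoxide syn elimination. Reading the two sides against each other, H9-O7 forms, H9-C9 breaks and C1-S2 breaks, while C9-C1 rises to a double bond and S2-O7 drops to a single bond. The drawing names these bonds and leaves their timing open, and the height of the climb with it.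

For all that comes now, the level is B3LYP-D3(BJ)/def2-SVP in the gas phase, the energies are given in electronic energy and a barrier is counted from the minimum at the reactant end of the path, unless something else is named. The bond orders are of Wiberg's kind, in the IAO basis.

Look at H9, the atom that passes from C9 to O7, and at S2 on C1. Once 4% of the stretch of the path in which the bonds change lies behind, the electronic energy at B3LYP-D3(BJ)/def2-SVP in the gas phase has come to 6.6 kcal/mol above the minimum at the reactant end of the path; H9-O7 measures 2.00 Å (bond order 0.05), H9-C9 measures 1.10 Å (0.90), C1-S2 measures 2.02 Å (0.77).

Do H9-C9 and H9-O7 change one after the other, or together? Along the path H9-C9 and H9-O7 change together. H9-C9 reaches half of its change at 51% of the stretch of the path in which the bonds change, and H9-O7 reaches half of its change at 51% of that stretch.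

And what of the carbon-sulfur bond C1-S2? C1-S2 reaches half of its change at 50% of that stretch.

Where on the path does the transition state lie? The transition state is reached at 52% of that stretch.

How far have the bond changes come there? Judged by how far the bond changes have come at the transition state, 55% on average (under 40% early, over 60% late), the transition state is central; the per cent of the stretch says where it lies on the way, which is another measure. Taking the three bonds one by one, H9-O7, H9-C9 and C1-S2 are about equally far along at the transition state.

How high is the climb to this saddle point? The calculation gives a barrier of 28.6 kcal/mol at B3LYP-D3(BJ)/def2-SVP in the gas phase, in electronic energy, above the minimum at the reactant end of the path. Beside it stands a barrier of 41.2 kcal/mol at ωB97M-V/def2-TZVP//B3LYP-D3(BJ)/def2-SVP in the gas phase, in electronic energy, above the minimum at the reactant end of the path.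

Back to the atoms at the saddle point: H9 with O7 and C9, and C1 with S2. Once 52% of the stretch of the path in which the bonds change lies behind, the electronic energy at B3LYP-D3(BJ)/def2-SVP in the gas phase has come to 28.6 kcal/mol above the minimum at the reactant end of the path; H9-O7 measures 1.25 Å (bond order 0.44), H9-C9 measures 1.36 Å (0.44), C1-S2 measures 2.45 Å (0.38).

The path goes on beyond the point at 52% of that stretch: the energy there is still 17.5 kcal/mol above the minimum at the product end of the path. For the whole step the calculation finds a reaction energy of 11.1 kcal/mol at B3LYP-D3(BJ)/def2-SVP in the gas phase, in electronic energy, between the minima at the two ends of the path. The def2-SVP basis is too small for the bonds of oxidised sulfur. B3LYP-D3(BJ)/def2-SVP puts this step's reaction energy too low: on the same geometries ωB97M-V/def2-TZVP gives +20.5 kcal/mol.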